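The bonds to make and break can be read from `COC(C[C:8]#[CH:6])OC.C[S:4][OH:7]>>COC(C[C:8](=[CH2:6])[S@:4](C)=[O:7])OC`: C6-H7 and C8-S4 form, and O7-H7 breaks. As drawn, from left to right, this step is a syn addition of a sulfenic acid to an alkyne over five centres, giving the vinyl sulfoxide. One molecule, `[CH:6]#[C:8]CC(OC)OC`, is a terminal alkyne. C6 is its end carbon and bears one hydrogen; C8 is the inner alkyne carbon and bears a methylene group, which leads to a carbon with two methoxy groups and one hydrogen. The other molecule, `C[S:4][OH:7]`, is the sulfenic acid: S4 carries a methyl group and O7, and O7 carries H7, the hydrogen that changes partners. The product `[CH2:6]=[C:8](CC(OC)OC)[S@:4](C)=[O:7]` has a carbon-carbon double bond between C6 and C8, where the alkyne had a triple bond. C6 is now a methylene end bearing two hydrogens, and C8 bears sulfur. S4 now carries the methyl group, C8 and O7, which has no hydrogen and is drawn double-bonded to sulfur, and S4 is drawn as a stereocentre. The two barriers told here count from the separated molecules; in this class two molecules meet at the saddle point; all at B3LYP-D3(BJ)/def2-SVP in the gas phase, the geometries and harmonic frequencies too. Vibrations keep half a quantum each even at absolute zero: the zero-point energy; its change on the way to the saddle point goes into the barrier. This step's correction, -1.6 kcal/mol, is the barrier with zero-point energy, 5.3 kcal/mol, less the electronic barrier, 6.9 kcal/mol. Four in five of 338 counted steps of the class show a correction from -1.6 kcal/mol to -0.7 kcal/mol, median -1.3 kcal/mol; this step's correction lies at the lower end of that range. The electronic barrier of a further step, lowered by 1.3 kcal/mol, estimates the barrier with zero-point energy; the margin, 0.6 kcal/mol, was enough for at least four in five counted steps. Checked on this step itself: 5.6 kcal/mol from the rule, 5.3 kcal/mol from the calculation, a distance of 0.3 kcal/mol, inside the margin.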